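`C[C:8]#[C:4][CH2:3][N@@+:7](C)(c1ccc([N+](=O)[O-])cc1)[O-:6]`

Notes to self, structures first. A methyl group sits on C8, at the other end of the triple bond from C3; N7 carries a methyl group and a para-nitrophenyl ring, and C3 is a methylene between the alkyne carbon C4 and N7: `C[C:8]#[C:4][CH2:3][N@@+:7](C)(c1ccc([N+](=O)[O-])cc1)[O-:6]>>C[C:8](=[C:4]=[CH2:3])[O:6][N:7](C)c1ccc([N+](=O)[O-])cc1`.

As drawn, from left to right, this step is a [2,3] shift of propargylamine N-oxides to O-allenyl hydroxylamines.

Left side: `C[C:8]#[C:4][CH2:3][N@+:7](C)([O-:6])c1ccc([N+](=O)[O-])cc1`, a single neutral molecule with a formal plus on N7 and a formal minus on O6, the two charges on neighbouring atoms. N7 has four bonds here, and one of them is the link to the carbon chain through C3. Right side: `[CH2:3]=[C:4]=[C:8](C)[O:6][N:7](C)c1ccc([N+](=O)[O-])cc1`, also a single neutral molecule, now with neither formal charge at N7 or O6, and with N7 down to three bonds.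

What changes in the drawing: C8-O6 forms, a new bond from the oxide oxygen to the methyl-bearing alkyne carbon. C3-N7 breaks, which cuts the chain loose from nitrogen. The three carbons C8, C4 and C3 get a different bonding pattern as well. C8-C4 is a triple bond on the left and a double bond on the right, and C4-C3, single on the left, rises to a double bond. On the right O6 bridges N7 and C8, and the three carbons form an allene unit with C3 as its terminal methylene and C8 as its oxygen-bearing end.

The geometries, the harmonic frequencies and the energies all come from one level, B3LYP-D3(BJ)/def2-SVP in the gas phase; each reaction energy is the difference between the reactant and the product, each at its lowest located minimum: what the product side has, less what the reactant side has; in this class one molecule becomes another; each species counts as an ideal gas at 1 atm, 298.15 K; what is called the entropy term is minus the temperature times the change of entropy: plus where entropy is lost, minus where it is gained.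

A correction of -0.5 kcal/mol leads from this step's reaction energy of -26.1 kcal/mol in electronic energy to -26.6 kcal/mol in free energy.

As many molecules come out as went in, so free motion is neither won nor lost to speak of: the entropy term alone comes to -0.1 kcal/mol; what is left of the correction, -0.4 kcal/mol, is zero-point energy and thermal enthalpy.

Over 17,607 computed steps of every class in which one molecule becomes another (up to 26 non-hydrogen atoms), the corrections have +0.1 kcal/mol as their median, and four in five of them lie from -1.6 kcal/mol to +3.1 kcal/mol; for a step whose class is not counted, that gives the rule by the count of molecules: the electronic reaction energy as it stands, margin 3.0 kcal/mol.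

Within the class, over 36 counted steps, the correction has its median at -1.8 kcal/mol; -2.7 kcal/mol to -1.6 kcal/mol holds four of five; the step told here stands over that range.

The class's rule gives a further step's reaction energy in free energy as its electronic reaction energy less 1.8 kcal/mol, and its margin is 0.9 kcal/mol (how far that range reaches from its median: at least four in five of the counted steps stay within that margin); it is the correction's spread that the margin measures: how accurate the reaction energy is at this level is another matter.

This step by the count of molecules: -26.1 kcal/mol unchanged, against -26.6 kcal/mol from the calculation, a gap of 0.5 kcal/mol, inside the count's margin of 3.0 kcal/mol.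

The class's rule, worked likewise: -26.1 kcal/mol less 1.8 kcal/mol gives -27.9 kcal/mol, and that lies 1.3 kcal/mol from the computed -26.6 kcal/mol, outside the class's margin of 0.9 kcal/mol; of the two the rule by the count of molecules lands nearer. On the same geometries the more reliable ωB97M-V/def2-TZVP gives this step an electronic reaction energy of -18.9 kcal/mol.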